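A: In `[OH+]=C([C:4](F)=[CH2:3])[C:5](C(F)(F)F)=[CH2:8]>>OC1=[C:5](C(F)(F)F)[CH2:8][CH2:3][C+:4]1F` the bond to be made is C3-C8, and no bond is broken outright. C3-C4 drops to a single bond, and C5-C8 drops to a single bond as well.

B: Take the atoms one by one, the left side first.

A: In `[CH2:3]=[C:4](F)C(=[OH+])[C:5](=[CH2:8])C(F)(F)F`, C3 and C8 are the two methylene ends, each with two hydrogens. C3 is double-bonded to C4, which bears the fluorine. C8 is double-bonded to C5, which bears the trifluoromethyl group. C4 and C5 are both joined to one carbon, and that carbon carries the protonated oxygen with the formal positive charge.

B: Now the right side.

A: `OC1=[C:5](C(F)(F)F)[CH2:8][CH2:3][C+:4]1F` holds a five-membered ring. C3 and C8 stand side by side in it as methylene groups. The oxygen is a neutral hydroxyl group there, on a carbon double-bonded to C5, and the formal positive charge stands on C4, which still bears the fluorine.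

B: So the ring closes through C3-C8 alone, and the charge is drawn on a different atom.

A: As drawn, from left to right, this step is a Nazarov cyclisation.

B: Let us follow it from the reactant end.

A: The path has a single stage.

B: Where does the transition state lie?

A: The transition state lies at 45% of the stretch of the path in which the bonds change.

B: Then look at C3-C8 there, the bond between the two methylene ends.

A: By bond order is meant the Wiberg bond order in the IAO basis. Energies are given in electronic energy at B3LYP-D3(BJ)/def2-SVP in the gas phase, unless something else is named, and a barrier is counted from the minimum at the reactant end of the path. In the calculation, at 45% of the stretch of the path in which the bonds change the electronic energy at B3LYP-D3(BJ)/def2-SVP in the gas phase is 17.5 kcal/mol above the minimum at the reactant end of the path, with C3-C8 at 2.19 Å (bond order 0.40).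

B: How high is the barrier?

A: The calculation gives a barrier of 17.5 kcal/mol in electronic energy above the minimum at the reactant end of the path at B3LYP-D3(BJ)/def2-SVP in the gas phase. Right beside it stands a barrier of 17.9 kcal/mol in electronic energy above the minimum at the reactant end of the path at ωB97M-V/def2-TZVP//B3LYP-D3(BJ)/def2-SVP in the gas phase.

B: How far has the bond change come at the transition state?

A: Judged by how far the bond change has come at the transition state, 38% (under 40% early, over 60% late), the transition state is early; the per cent of the stretch says where it lies on the way, which is another measure.

B: At which point of the path does C3-C8 stand midway in its change?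

A: C3-C8 is half changed at 53% of the stretch of the path in which the bonds change.

B: Now C3-C8 beyond the saddle point.

A: At 76% of the stretch of the path in which the bonds change the electronic energy at B3LYP-D3(BJ)/def2-SVP in the gas phase is 6.1 kcal/mol above the minimum at the reactant end of the path, with C3-C8 at 1.79 Å (bond order 0.80). The point at 76% of that stretch is not the path's end: its energy stands 18.1 kcal/mol above the minimum at the product end of the path. The step has a reaction energy in electronic energy between the minima at the two ends of the path at B3LYP-D3(BJ)/def2-SVP in the gas phase that comes to -12.0 kcal/mol.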